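`C[B:6](C)[C@H:1]1[CH:9]=[CH:5][CH:8]=[C:2]1Br>>C[B:6](C)[C@@H:9]1[CH:1]=[C:2](Br)[CH:8]=[CH:5]1`

`COC[C:2]1=[CH:8][CH:5]=[CH:9][C@H:1]1[B:6](C)C>>COC[C:2]1=[CH:1][C@H:9]([B:6](C)C)[CH:5]=[CH:8]1`

As drawn, from left to right, either reaction is a [1,5]-sigmatropic shift of a boryl group around a cyclopentadiene ring.

The single change between the two structures is the group on C2: a bromine atom in the bromo member, a methoxymethyl group, attached through its methylene carbon, in the methoxymethyl member. Everything else in the drawings is shared. Each reactant is a five-membered carbon ring with two double bonds in the ring. In both members C1 is the one saturated ring carbon; it carries a hydrogen atom and a dimethylboryl group, whose boron is B6. The ring double bonds lie between C2 and C8 and between C5 and C9. In both reactions B6-C9 forms and B6-C1 breaks, so boron passes from C1 to C9. In the ring, C9-C5 and C8-C2 each drop to a single bond, while C1-C2 and C5-C8 each rise to a double bond. The changed group stands on neither carbon that makes or breaks a bond to boron: C2 is a ring neighbour of C1, and C1 lies between C2 and C9. Each product is an isomer of its reactant, with C9 as the saturated ring carbon bearing hydrogen and the dimethylboryl group, and with the changed group still on C2.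

Every barrier below is an electronic energy at B3LYP-D3(BJ)/def2-SVP; for either member a barrier is the height above the reactant at its lowest located minimum; two barriers that lie 1.0 kcal/mol or less apart count as too close to call; one set of geometries, from the gas phase, serves both media.

For the bromo member the barrier in the gas phase is 4.7 kcal/mol, for the methoxymethyl member it is 6.4 kcal/mol; the bromo member's is the lower by 1.7 kcal/mol.

In a conductor-like polarizable continuum model of toluene, the bromo member has a barrier of 4.8 kcal/mol and the methoxymethyl member one of 6.3 kcal/mol: the bromo member has the lower one, by 1.5 kcal/mol.

Between the gas phase and the conductor-like model of toluene the two barriers move by +0.1 kcal/mol (the bromo member) and -0.1 kcal/mol (the methoxymethyl member); the gap between the two, counted as the methoxymethyl member's barrier less the bromo member's, changes from +1.7 kcal/mol to +1.5 kcal/mol, by 0.2 kcal/mol.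

Among 71 counted pairs that 53 reactions of the class form, 0.1 kcal/mol is the median size of a barrier's move and 0.1 kcal/mol that of a gap's; eight of ten gaps move by 0.4 kcal/mol or less; counted over the 45 pairs whose gap is called in the gas phase: the same order in the conductor-like model of toluene in 42, the other order in none, too close to call in 3; this pair is among those counted.

When a further pair of the class is taken up, the gap in the conductor-like model of toluene is usually found within 0.4 kcal/mol of the gap in the gas phase; the barriers themselves move no further in this class: 0.1 kcal/mol in the median against 0.1 kcal/mol; how true the continuum model is lies outside these numbers.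

For this pair the gap's move is 0.2 kcal/mol: within the 0.4 kcal/mol of eight in ten; and the order stands: the lower barrier is the bromo member's in the gas phase and in the conductor-like model of toluene.

How often such an estimate holds was counted on some computed cases of the class; for further cases it may hold less often.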